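`Br[C:7]([CH:1]=[CH2:6])=[CH2:2].COC(=O)[C:4](SC)=[CH2:5]`

The question is how high the barrier of one cycloaddition stands across four dienophiles that differ only in the group on C4, and which other quantity goes along with it.

The drawn structures come first. The diene is `Br[C:7]([CH:1]=[CH2:6])=[CH2:2]`: bromine sits on C7, one of its two inner carbons, while the other inner carbon, C1, carries only hydrogen, and the outer carbons C2 and C6 are bare methylene ends. The dienophile of the methylthio member is `COC(=O)[C:4](SC)=[CH2:5]`: C4 carries the ester group and the methylthio group, and C5 is a bare methylene end. The whole reaction of that member, as drawn, is `Br[C:7]([CH:1]=[CH2:6])=[CH2:2].COC(=O)[C:4](SC)=[CH2:5]>>COC(=O)[C@@:4]1(SC)[CH2:6][CH:1]=[C:7](Br)[CH2:2][CH2:5]1`.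

Two bonds form, C6-C4 and C2-C5, and they close a ring of six atoms: C4, C6, C1, C7, C2 and C5. C1-C7 rises to a double bond. C6-C1 drops to a single bond, C7-C2 drops to a single bond, and C4-C5 drops to a single bond. Bromine stays on C7, which now belongs to the new ring double bond, and C4 ends as a ring carbon with two substituents, as in `COC(=O)[C@@]1(SC)CC=C(Br)CC1`.

The other three dienophiles are `C=C(Br)C(=O)OC` for the bromo member, `C=C(Cl)C(=O)OC` for the chloro member and `C=C(F)C(=O)OC` for the fluoro member. The diene and the ester group are the same in all four. What varies is bonded straight to position 4, a carbon that itself takes a new bond, and it shares that carbon with the ester group. As drawn, the members fall into two groups. In the bromo, chloro and fluoro members, position 4 bears a single halogen atom with nothing beyond it. In the methylthio member, position 4 bears sulfur, and the sulfur carries a methyl group.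

The forecaster reasoned that the acceptor strength of the dienophile should drive the reaction, and that an open approach to C4 should help. It thought that chlorine would be the best compromise: it would withdraw electron density, give back only weakly through its lone pairs and leave C4 reasonably open. Bromine was expected to withdraw somewhat less and to stand larger beside the forming C6-C4 bond, which should put the bromo member above the chloro member. Fluorine should push electron density back into the double bond through its lone pairs, and the forecaster reasoned that this would put the fluoro member above those two. The lone pair on sulfur should raise the energy levels of the dienophile, and the methyl group should add size at the bonding carbon, which would put the methylthio member above the other three. The forecaster judged that the barriers would rise from the chloro member through the bromo and fluoro members to the methylthio member.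

What follows is electronic energy at ωB97M-V/def2-TZVP on geometries from B3LYP-D3(BJ)/def2-SVP in the gas phase wherever nothing else is named, with each barrier counted from the separated molecules.

Now the barriers. The blind forecast that the barriers would rise in the order the chloro member, the bromo member, the fluoro member and the methylthio member holds as far as the calculation tells them apart: in rising order of the barrier in electronic energy above the separated molecules at ωB97M-V/def2-TZVP//B3LYP-D3(BJ)/def2-SVP in the gas phase: the bromo member, 16.3 kcal/mol, and the chloro member, 16.8 kcal/mol, about the same; the fluoro member, 18.5 kcal/mol; the methylthio member, 19.9 kcal/mol. These values span a range of 3.6 kcal/mol between the lowest and the highest value of the barrier in electronic energy above the separated molecules at ωB97M-V/def2-TZVP//B3LYP-D3(BJ)/def2-SVP in the gas phase in the series. Counted at the level of the geometries, the figure is a range of 2.2 kcal/mol between the lowest and the highest value of the barrier in electronic energy above the separated molecules at B3LYP-D3(BJ)/def2-SVP in the gas phase in the series.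

Each ring closure also has its own balance between reactants and product. The calculation has a reaction energy for the bromo member of -51.7 kcal/mol in electronic energy between the separate, relaxed molecules of the two sides at ωB97M-V/def2-TZVP//B3LYP-D3(BJ)/def2-SVP in the gas phase. Beside it stands a reaction energy for the chloro member of -50.8 kcal/mol in electronic energy between the separate, relaxed molecules of the two sides at ωB97M-V/def2-TZVP//B3LYP-D3(BJ)/def2-SVP in the gas phase. Next comes a reaction energy for the fluoro member of -50.6 kcal/mol in electronic energy between the separate, relaxed molecules of the two sides at ωB97M-V/def2-TZVP//B3LYP-D3(BJ)/def2-SVP in the gas phase. Then there is a reaction energy for the methylthio member of -48.2 kcal/mol in electronic energy between the separate, relaxed molecules of the two sides at ωB97M-V/def2-TZVP//B3LYP-D3(BJ)/def2-SVP in the gas phase.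

Does the reaction energy go along with the barrier here?

Among the four members, in every pair that differs in both, the lower barrier in electronic energy above the separated molecules at ωB97M-V/def2-TZVP//B3LYP-D3(BJ)/def2-SVP in the gas phase goes with the lower reaction energy between the separate, relaxed molecules of the two sides; in one further pair the barrier differs though the reaction energy does not.

Next comes the transition state itself. The bond orders are of Wiberg's kind, in the IAO basis, at B3LYP-D3(BJ)/def2-SVP. The transition state is early in all four members.

Bond by bond, the dienophile with sulfur on position 4 comes first. C6-C4 has made 16% of its change in bond order at the transition state of the methylthio member, and C2-C5 has made 52% of its change in bond order. On average the two forming bonds stand at 34% of their change in bond order.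

The dienophile with fluorine on position 4 comes next. C6-C4 has made 23% of its change in bond order at the transition state of the fluoro member, and C2-C5 has made 45% of its change in bond order. On average the two forming bonds stand at 34% of their change in bond order.

The two remaining halogen members can be read the same way. At the transition state of the chloro member, C6-C4 is less advanced than C2-C5, and C2-C5 is further along than C6-C4 at the transition state of the bromo member.

One quantity remains: how evenly the two new bonds change in each member. In rising order of the synchronicity at the transition state: the methylthio member, 0.46; the bromo member, 0.57, and the chloro member, 0.58, about the same; the fluoro member, 0.67.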